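`CCOC(=O)[C:9]1=[C:4](OC)[C@@H:3]2CC[C@H:6]1[C:2]2=[O:7]`

Which bonds have to be broken and made, C3-C2 and C6-C2 among them, in the step `CCOC(=O)[C:9]1=[C:4](OC)[C@@H:3]2CC[C@H:6]1[C:2]2=[O:7]>>CCOC(=O)[C:9]1=[CH:6]CC[CH:3]=[C:4]1OC.[C-:2]#[O+:7]`? As drawn, from left to right, this step is a cheletropic loss of carbon monoxide from a cyclic ketone to a diene. C3-C2 and C6-C2 are the two bonds that break, and they are the bonds that hold C2 in the framework of the reactant. The reactant is a bridged bicyclic ketone: C2 is the carbonyl carbon, double-bonded to O7, and it spans the bridgehead atoms C3 and C6 as a bridge of one atom. The second bridge between these bridgeheads is the pair C4 and C9, drawn with a double bond between them, and the third is a chain of two methylene groups. The ethyl ester group sits on C9 and the methoxy group on C4. C3 and C6 each bear one hydrogen, and each is a stereocentre in the reactant. The product side holds two molecules. One is a cyclohexadiene, a single six-membered carbon ring with two double bonds in it. The other is carbon monoxide, made up of C2 and O7 alone, drawn with a negative formal charge on C2 and a positive one on O7. The bonds new on the product side join atoms that were already neighbours, so each is a change of order. C3-C4 rises to a double bond and C9-C6 rises to a double bond. C4-C9 drops to a single bond and links the two double bonds. Neither C3 nor C6 is a stereocentre in the diene. C2-O7 rises to a triple bond. In this class one molecule becomes two; both reaction energies are taken between the separate, relaxed molecules of the two sides, the reactant side's energy being taken off the product side's; energies, geometries and harmonic frequencies alike come from B3LYP-D3(BJ)/def2-SVP, gas phase. In electronic energy the reaction energy is 15.4 kcal/mol, with zero-point energy 11.2 kcal/mol: this step's correction comes to -4.2 kcal/mol. Zero-point energy is what vibrations hold even at absolute zero; where one molecule splits, some of its vibrations turn into translation and rotation of the two parts, which takes from the product side's zero-point energy. Whatever the class, over 8,144 computed steps in which one molecule becomes two, the largest with 24 non-hydrogen atoms, the corrections have their median at -3.8 kcal/mol; -5.0 kcal/mol to -2.4 kcal/mol holds four in five; for any such step of a class not counted here: take 3.8 kcal/mol off its electronic reaction energy; margin 1.4 kcal/mol. The 454 steps counted for this class have their median correction at -4.1 kcal/mol, and four in five of the corrections lie between -4.3 kcal/mol and -3.8 kcal/mol; this step's own correction lies inside that range. On a further step of the class the estimate of the reaction energy with zero-point energy is its electronic reaction energy less 4.1 kcal/mol, give or take 0.3 kcal/mol, that range's farthest reach from its median; the two margins come from how far the corrections scatter; the error of the level itself is in neither. The coarser rule, worked on this step, gives 11.6 kcal/mol where the calculation has 11.2 kcal/mol: 0.4 kcal/mol apart, inside the coarser rule's margin of 1.4 kcal/mol. Worked with the class's median, 15.4 kcal/mol less 4.1 kcal/mol comes to 11.3 kcal/mol, 0.1 kcal/mol from the computed 11.2 kcal/mol, inside the class's margin of 0.3 kcal/mol; here the class's rule comes nearer. With the geometries unchanged, a better level, ωB97M-V/def2-TZVP, gives this step an electronic reaction energy of +9.9 kcal/mol.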